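The methyl member: `C/[N:7]=[N+:1](\C)[N-:6]C(=O)C(F)F.C[C:8]#[CH:9]>>C[N:7]1[N:1](C)[N:6](C(=O)C(F)F)[C:8](C)=[CH:9]1`

The methoxy member: `C/[N:7]=[N+:1](\C)[N-:6]C(=O)C(F)F.CO[C:8]#[CH:9]>>CO[C:8]1=[CH:9][N:7](C)[N:1](C)[N:6]1C(=O)C(F)F`

Read from left to right, both reactions drawn here are of one class: each is a 1,3-dipolar cycloaddition of an azimine to an alkyne.

The single change between the two structures is the group on C8, an atom that gains a bond in the reaction: the methyl member carries a methyl group there, and the methoxy member carries a methoxy group, bound through its oxygen. The alkyne is propyne in the methyl member and methoxyethyne in the methoxy member; in each, C9 is the terminal carbon and bears a hydrogen atom. The azimine is the same in both members, a chain of three nitrogen atoms. N7 bears a methyl group and is double-bonded to N1, N1 bears a methyl group and the formal positive charge, and N6 bears the formal negative charge and a difluoroacetyl group. In both members two bonds form, N7-C9 and N6-C8. N7-N1 drops to a single bond, and the C9-C8 triple bond becomes a double bond. The methyl member and the methoxy member each give a neutral five-membered ring of N7, N1, N6, C8 and C9, with methyl groups on N7 and N1, the difluoroacetyl group on N6 and a hydrogen atom on C9.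

Each structure is the one optimised at B3LYP-D3(BJ)/def2-SVP, whatever the level of its energy; the kind of energy and the medium stay the same throughout: electronic energy, in the gas phase; a barrier means, for both members, the height above the separated molecules; which barrier is the lower is said only for gaps over 1.0 kcal/mol. For the methyl member the barrier at B3LYP-D3(BJ)/def2-SVP is 5.5 kcal/mol, for the methoxy member it is 3.1 kcal/mol; between the two lies a gap of 2.4 kcal/mol, the methoxy member being the lower. At B3LYP-D3(BJ)/def2-TZVP, the methyl member has a barrier of 11.8 kcal/mol and the methoxy member one of 10.0 kcal/mol; the gap is 1.8 kcal/mol, and the lower barrier is the methoxy member's. With the change of level the methyl member's barrier moves by +6.3 kcal/mol and the methoxy member's by +6.9 kcal/mol; taken as the methoxy member's barrier less the methyl member's, the gap is -2.4 kcal/mol at B3LYP-D3(BJ)/def2-SVP and -1.8 kcal/mol at B3LYP-D3(BJ)/def2-TZVP, a move of 0.6 kcal/mol. With 532 pairs of 359 reactions of this class counted, the same change of level moves a barrier by 5.1 kcal/mol in the median and a pair's gap by 0.6 kcal/mol, sizes without sign; eight of ten gaps move by 1.4 kcal/mol or less; of the 355 pairs whose gap is called at B3LYP-D3(BJ)/def2-SVP, the order at B3LYP-D3(BJ)/def2-TZVP is the same in 311, the reverse in none and too close to call in 44; the count takes in this pair too. Where a further pair of the class comes in, the gap at B3LYP-D3(BJ)/def2-SVP stands for the gap at B3LYP-D3(BJ)/def2-TZVP, give or take 1.4 kcal/mol in eight cases of ten; the barriers themselves move at least twice as far: 5.1 kcal/mol in the median against 0.6 kcal/mol; the 1.4 kcal/mol comes from the spread of the gaps' moves and says nothing of the error of either level. With 0.6 kcal/mol, the move of this pair's gap lies within the allowance of 1.4 kcal/mol; the order of the two holds, with the methoxy member the lower at B3LYP-D3(BJ)/def2-SVP as at B3LYP-D3(BJ)/def2-TZVP.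

How often such an estimate holds was counted on some computed cases of the class; for further cases it may hold less often.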